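A: What the forecaster could see was the drawn pair, `O=C(C(F)(F)F)[CH2:2]/[CH:5]=[CH:6]\[CH:8]=[CH2:9]` going to `O=C(C(F)(F)F)/[CH:2]=[CH:5]/[CH:6]=[CH:8]\[CH3:9]`, the list of bonds that change, and the s-cis shape. What it could not see was any number: no energy, no length, no bond order.

B: Read me the drawing before the reasoning.

A: H2 sits on C2, the carbon between the trifluoromethyl ketone and the diene. H2-C2 breaks and H2-C9 forms at the terminal methylene end. C2-C5 rises to a double bond, and so does C6-C8. C5-C6 drops to a single bond, as does C8-C9. In the product the new C2-C5 double bond stands next to the carbonyl group.

B: And from that, how did the argument on the barrier go?

A: The forecaster reasoned that the ketone would make the bond from C2 to H2 acidic and would steady negative charge on C2 at the saddle point. It thought that this should bring the barrier below that of a plain pentadiene. The forecaster argued that the product, conjugated with the carbonyl group, should lie below the skipped reactant, and that this would help again. Against that it expected a penalty in free energy from rotations frozen in the cyclic arrangement.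

B: What did it make of the geometry?

A: The forecaster inferred that a reaction releasing energy should have its saddle point on the reactant side. The breaking bond was expected to be stretched only somewhat, while the forming bond should still be long.

B: Then the calculation. Which convention applies to the energies?

A: Throughout, barriers are counted from the minimum at the reactant end of the path; unless something else is named they are given in free energy (low modes after Grimme, 1 atm), in the gas phase, at ωB97X-D/def2-TZVP//B3LYP-D3(BJ)/def2-SVP. Between the ends the calculation finds a -5.2 kcal/mol reaction energy in free energy (low modes after Grimme, 1 atm) between the minima at the two ends of the path at ωB97X-D/def2-TZVP//B3LYP-D3(BJ)/def2-SVP in the gas phase. The climb out of the reactant is a barrier in free energy (low modes after Grimme, 1 atm) above the minimum at the reactant end of the path at ωB97X-D/def2-TZVP//B3LYP-D3(BJ)/def2-SVP in the gas phase that comes to 29.8 kcal/mol. On that height, the blind forecast of 31.0 kcal/mol for the barrier in free energy (low modes after Grimme, 1 atm) above the minimum at the reactant end of the path at ωB97X-D/def2-TZVP//B3LYP-D3(BJ)/def2-SVP in the gas phase was 1.2 kcal/mol too high, which counts as a hit.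

B: Where is H2 at the top?

A: The optimised saddle point has an H2-C9 distance of 1.45 Å at the transition state. The forecast of 1.50 Å for H2-C9 was 0.05 Å too long, which counts as a hit. On the other side of the hydrogen stands an H2-C2 distance of 1.42 Å. For this breaking bond, the forecast of 1.36 Å for H2-C2 was 0.06 Å too short, which counts as a hit.

B: Does the vibration at the saddle point carry both bonds?

A: There is a single imaginary frequency of 1573i cm-1, and H2-C2 makes up 52% of the stretching of the two forming and breaking bonds in the imaginary mode.

B: How far have the two bonds come in bond order?

A: A word on terms: by bond order is meant the Wiberg bond order in the IAO basis, by charge the IAO charge, at B3LYP-D3(BJ)/def2-SVP. Counted that way, H2-C9 has covered 46% of the way to its product bond order at the transition state, and H2-C2 has covered 50% of the way to its product bond order. Along the whole course along the path H2-C2 and H2-C9 change together.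

B: That leaves the place of the saddle point on the path.

A: The blind forecast that the transition state would be early does not hold: the transition state is central.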